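Bonds to be made and broken, by their labels, in `C[C:1](C)=[C:4]=O.C[C:8]#[CH:3]>>C[C:1]1(C)[C:4](=O)[CH:3]=[C:8]1C`: C1-C8 and C4-C3 are new, and no pair of bonded atoms comes apart outright. The step drawn here, read from left to right, is a [2+2] cycloaddition of a ketene with an alkyne to a cyclobutenone. In the ketene `C[C:1](C)=[C:4]=O`, C1 is double-bonded to C4, and C4 is double-bonded to oxygen. C1 carries two methyl groups. In the alkyne `[CH:3]#[C:8]C`, C3 and C8 share a triple bond; C3 is the end carbon with its hydrogen, and C8 carries one methyl group. The two molecules become the single product `C[C:8]1=[CH:3][C:4](=O)[C:1]1(C)C`, which holds a four-membered ring with C1 and C4 from the ketene and C3 and C8 from the alkyne. C1-C8 joins the carbon with two methyl groups to the carbon with one. C4-C3 joins the carbonyl carbon to the carbon with the hydrogen. C1-C4 drops to a single bond, and C3-C8 goes from triple to double as drawn. A single level serves throughout, B3LYP-D3(BJ)/def2-SVP in the gas phase, for geometries and harmonic frequencies too; the class is one in which two molecules become one; both reaction energies are differences between the separate, relaxed molecules of the two sides, product side less reactant side. The electronic reaction energy of this step, -46.4 kcal/mol, becomes -42.4 kcal/mol with zero-point energy: the correction amounts to +4.0 kcal/mol. Zero-point energy is what vibrations hold even at absolute zero; where two molecules join, part of their translation and rotation turns into new vibrations, which add to the product side's zero-point energy. Taking every class together, over 22,029 computed steps in which two molecules become one, none larger than 28 non-hydrogen atoms, the median correction is +4.5 kcal/mol, four in five from +3.4 kcal/mol to +5.6 kcal/mol; where no class is known, add 4.5 kcal/mol to the electronic reaction energy and keep a margin of 1.1 kcal/mol. That count is mostly of cycloadditions, though, and a whole class of any kind can lie outside its margin. For the 76 steps counted in this class alone the correction has a median of +4.0 kcal/mol and spans +3.5 kcal/mol to +5.2 kcal/mol in four cases of five; this step's own correction lies inside that range. With the class known, add 4.0 kcal/mol to a further step's electronic reaction energy to get the one with zero-point energy, with a margin of 1.2 kcal/mol (how far that range reaches from its median); a margin here is on the correction alone, not on the reaction energy's own accuracy. On this step, by the count of molecules alone, -46.4 kcal/mol plus 4.5 kcal/mol gives -41.9 kcal/mol, 0.5 kcal/mol from the computed -42.4 kcal/mol: inside the count's margin of 1.1 kcal/mol. With the class's median, -46.4 kcal/mol plus 4.0 kcal/mol, the estimate for this step, -42.4 kcal/mol, meets the computed value to the tenth; of the two the class's rule lands nearer.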